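I start with the drawing: `CC1(C)[CH:9]=[CH:1][CH:3]=[CH:6]1.CNC(=O)[CH:5]=[CH2:4]>>CNC(=O)[C@@H:5]1[C@H:6]2C(C)(C)[C@H:9]([CH:1]=[CH:3]2)[CH2:4]1`. The left-hand molecule is a ring of five carbons. One ring carbon carries two methyl groups, and that carbon is bonded to both C9 and C6. The ring holds two double bonds, C9-C1 and C3-C6, joined through C1-C3. So C9 and C6 are the ends of the diene, and each end sits next to the dimethyl carbon. The right-hand molecule has a methylcarbamoyl group on C5. C4, at the other end of its double bond, is a methylene end.

Now the product. C9 is bonded to C4, and C6 to C5. So two bonds form: C9-C4 and C6-C5. C4-C5 drops to a single bond. C9-C1 and C3-C6 each drop to a single bond, and C1-C3 rises to a double bond.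

As drawn, from left to right, this step is a Diels-Alder reaction.

I commit to one set of structures: the saddle point and the minima on both sides, all optimised at B3LYP-D3(BJ)/def2-SVP. At the saddle point the reacting atoms form a ring of six atoms, and the shape is endo, with the amide carbonyl group s-cis to the reacting C4-C5 double bond. Every other level I use is a single point on those structures.

What is open? How high is the barrier? What is the reaction energy? How far do both numbers differ from level to level?

I take the geometry's own level. Unless something else is named, an energy here is an electronic energy at B3LYP-D3(BJ)/def2-SVP in the gas phase and a barrier is counted from the separated molecules. The calculation gives a barrier of 11.2 kcal/mol at B3LYP-D3(BJ)/def2-SVP in the gas phase, in electronic energy, above the separated molecules. For the whole step I write down a reaction energy of -27.2 kcal/mol at B3LYP-D3(BJ)/def2-SVP in the gas phase, in electronic energy, between the separate, relaxed molecules of the two sides.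

Next level: B3LYP/6-31G(d). The single points give a barrier of 22.4 kcal/mol at B3LYP/6-31G(d)//B3LYP-D3(BJ)/def2-SVP in the gas phase, in electronic energy, above the separated molecules. The two sides of the step come to a reaction energy of -16.8 kcal/mol at B3LYP/6-31G(d)//B3LYP-D3(BJ)/def2-SVP in the gas phase, in electronic energy, between the separate, relaxed molecules of the two sides. I note the shift. Set against B3LYP-D3(BJ)/def2-SVP, B3LYP/6-31G(d)//B3LYP-D3(BJ)/def2-SVP raises the barrier, counted from the separated molecules, by 11.2 kcal/mol; both barriers are in electronic energy in the gas phase.

One level remains: M06-2X/def2-TZVP. On the same structures I get a barrier of 16.2 kcal/mol at M06-2X/def2-TZVP//B3LYP-D3(BJ)/def2-SVP in the gas phase, in electronic energy, above the separated molecules. The two sides now stand at a reaction energy of -26.2 kcal/mol at M06-2X/def2-TZVP//B3LYP-D3(BJ)/def2-SVP in the gas phase, in electronic energy, between the separate, relaxed molecules of the two sides. Again the shift. Set against B3LYP-D3(BJ)/def2-SVP, M06-2X/def2-TZVP//B3LYP-D3(BJ)/def2-SVP raises the barrier, counted from the separated molecules, by 5.0 kcal/mol; both barriers are in electronic energy in the gas phase.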